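`CO[C:9]1=[C:6](C)[C@H:2]2[C:11](C(F)(F)F)=[CH:8][C@@H:5]1[C:1](=O)[O:7]2`

Start with the bicycle as drawn. C5 is a bridgehead with one hydrogen, joined to C8, C9 and the carbonyl carbon C1. C2 is the other bridgehead, also with one hydrogen, joined to C6, C11 and the oxygen O7. C1 and O7 are bonded to each other, so a lactone bridge spans the two bridgeheads. The methoxy group sits on C9, beside C5. The methyl group sits on C6 and the trifluoromethyl group on C11, both beside C2. Here is the step: `CO[C:9]1=[C:6](C)[C@H:2]2[C:11](C(F)(F)F)=[CH:8][C@@H:5]1[C:1](=O)[O:7]2>>O=[C:1]=[O:7].CO[c:9]1[cH:5][cH:8][c:11](C(F)(F)F)[cH:2][c:6]1C`.

As drawn, from left to right, this step is a retro-Diels-Alder loss of carbon dioxide from the bicyclic adduct of a 2-pyrone and an alkyne.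

What has to happen? C5-C1 breaks, C2-O7 breaks, and the bridge leaves as carbon dioxide. What is left of the bicycle becomes a benzene ring.

What would you guess from that? One would expect the benzene ring to develop progressively along the path. The forecaster reasoned that this gain would keep the barrier under that of a saturated bicycle. The forecaster argued that the methoxy group on C9 would trim the barrier slightly. The forecaster judged carbon dioxide a very good fragment to expel. The forecaster expected a strongly downhill step from the loss of carbon dioxide and the new benzene ring.

So how high is the barrier? For the energies of this case, barriers are counted from the reactant at its lowest located minimum; unless something else is named they are given in electronic energy, in the gas phase, at ωB97M-V/def2-TZVP//B3LYP-D3(BJ)/def2-SVP. The calculation finds a barrier of 15.9 kcal/mol in electronic energy above the reactant at its lowest located minimum at ωB97M-V/def2-TZVP//B3LYP-D3(BJ)/def2-SVP in the gas phase. The blind forecast of 26.0 kcal/mol for the barrier in electronic energy above the reactant at its lowest located minimum at ωB97M-V/def2-TZVP//B3LYP-D3(BJ)/def2-SVP in the gas phase lies 10.1 kcal/mol over the calculated value.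

Is that the only number you could quote for this saddle point? Take the next kind of energy and you reach a barrier of 14.4 kcal/mol in electronic energy with zero-point energy above the reactant at its lowest located minimum at ωB97M-V/def2-TZVP//B3LYP-D3(BJ)/def2-SVP in the gas phase. The thermal step brings you to a barrier of 14.4 kcal/mol in enthalpy above the reactant at its lowest located minimum at ωB97M-V/def2-TZVP//B3LYP-D3(BJ)/def2-SVP in the gas phase. Then comes a barrier of 14.4 kcal/mol in free energy (harmonic, 1 atm) above the reactant at its lowest located minimum at ωB97M-V/def2-TZVP//B3LYP-D3(BJ)/def2-SVP in the gas phase. Going from electronic energy to free energy (harmonic, 1 atm) at B3LYP-D3(BJ)/def2-SVP in the gas phase lowers the barrier, counted from the reactant at its lowest located minimum, by 1.5 kcal/mol.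

The treatment of low modes after Grimme gives each vibration an entropy between that of a harmonic oscillator and that of a free rotor, closer to the rotor the softer the vibration, while zero-point energy and enthalpy stay harmonic. With it you have a barrier of 14.4 kcal/mol in free energy (low modes after Grimme, 1 atm) above the reactant at its lowest located minimum at ωB97M-V/def2-TZVP//B3LYP-D3(BJ)/def2-SVP in the gas phase. Change the standard state and you reach a barrier of 14.4 kcal/mol in free energy (low modes after Grimme, 1 M) above the reactant at its lowest located minimum at ωB97M-V/def2-TZVP//B3LYP-D3(BJ)/def2-SVP in the gas phase. Its counterpart is a barrier of 14.4 kcal/mol in free energy (harmonic, 1 M) above the reactant at its lowest located minimum at ωB97M-V/def2-TZVP//B3LYP-D3(BJ)/def2-SVP in the gas phase.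

From where do you count? Take the end of the path itself as your zero, and you read a barrier of 15.8 kcal/mol in electronic energy above the minimum at the reactant end of the path at ωB97M-V/def2-TZVP//B3LYP-D3(BJ)/def2-SVP in the gas phase.

Where does the step lead? The path has a reaction energy of -50.6 kcal/mol in electronic energy between the minima at the two ends of the path at ωB97M-V/def2-TZVP//B3LYP-D3(BJ)/def2-SVP in the gas phase. It also shows a reaction energy of -55.3 kcal/mol in electronic energy between the minima at the two ends of the path at B3LYP-D3(BJ)/def2-SVP in the gas phase. The step has a reaction energy of -47.0 kcal/mol in electronic energy between the separate, relaxed molecules of the two sides at ωB97M-V/def2-TZVP//B3LYP-D3(BJ)/def2-SVP in the gas phase. The blind forecast of -44.0 kcal/mol for the reaction energy in electronic energy between the separate, relaxed molecules of the two sides at ωB97M-V/def2-TZVP//B3LYP-D3(BJ)/def2-SVP in the gas phase lies 3.0 kcal/mol over the calculated value.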